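You ask: what is "the barrier" of this step, when one saddle point can be quoted as several different numbers?

Start with the drawing, `C[C:8]1(C)[CH:5]=[CH:1][C:4](c2cccc(C#N)c2)=[CH:9][S:6]1>>C[C:8](C)=[CH:5]/[CH:1]=[C:4](/c1cccc(C#N)c1)[CH:9]=[S:6]`. On the left, C8 carries two methyl groups, S6 sits between C8 and C9, and C4, the neighbour of C9, carries a benzene ring with a cyano group. The ring on the left has six atoms. Going across the arrow, S6-C8 breaks. C8-C5, C1-C4 and S6-C9 each rise to a double bond, while C5-C1 and C4-C9 each drop to a single bond.

The step drawn here, read from left to right, is a six-electron ring opening of a 2H-thiopyran, in which the bond from sulfur to the saturated ring carbon breaks, to an open-chain thiocarbonyl compound with a cis middle double bond.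

Before any calculation, a forecaster looked at these structures. The forecaster reasoned by analogy with the oxygen ring and then corrected for sulfur. The forecaster reasoned that the new carbon-sulfur double bond would be a weak pi bond, while the broken bond would be an ordinary sigma bond. The forecaster concluded that the open compound would lie clearly above the ring. It thought the new alkene at C8 would offset part of that penalty. The forecaster reasoned that an uphill step would have a late transition state. It expected the developing pi bond to give that transition state little stabilisation. From this it guessed a value for the barrier and one for the reaction energy.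

Now we need a common footing. For everything that comes next, the level is ωB97M-V/def2-TZVP//B3LYP-D3(BJ)/def2-SVP in the gas phase and the energies are given in electronic energy, unless something else is named; a barrier is counted from the reactant at its lowest located minimum.

Take the bare electronic energy to begin with. The calculation finds a 31.9 kcal/mol barrier in electronic energy above the reactant at its lowest located minimum at ωB97M-V/def2-TZVP//B3LYP-D3(BJ)/def2-SVP in the gas phase. The blind forecast of 28.0 kcal/mol for the barrier in electronic energy above the reactant at its lowest located minimum at ωB97M-V/def2-TZVP//B3LYP-D3(BJ)/def2-SVP in the gas phase lies 3.9 kcal/mol under the calculated value.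

Keep the same saddle point and change only the kind of energy, one at a time. Next comes a 30.4 kcal/mol barrier in electronic energy with zero-point energy above the reactant at its lowest located minimum at ωB97M-V/def2-TZVP//B3LYP-D3(BJ)/def2-SVP in the gas phase. The following entry is a 30.5 kcal/mol barrier in enthalpy above the reactant at its lowest located minimum at ωB97M-V/def2-TZVP//B3LYP-D3(BJ)/def2-SVP in the gas phase. Thermal terms and entropy terms then bring a 30.2 kcal/mol barrier in free energy (harmonic, 1 atm) above the reactant at its lowest located minimum at ωB97M-V/def2-TZVP//B3LYP-D3(BJ)/def2-SVP in the gas phase. A different handling of the low modes yields a 30.1 kcal/mol barrier in free energy (low modes after Grimme, 1 atm) above the reactant at its lowest located minimum at ωB97M-V/def2-TZVP//B3LYP-D3(BJ)/def2-SVP in the gas phase.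

One choice remains. The standard state of a free energy says at which concentration each species is counted. With that choice changed, the saddle point stands at a 30.2 kcal/mol barrier in free energy (harmonic, 1 M) above the reactant at its lowest located minimum at ωB97M-V/def2-TZVP//B3LYP-D3(BJ)/def2-SVP in the gas phase. The low-mode version has a 30.1 kcal/mol barrier in free energy (low modes after Grimme, 1 M) above the reactant at its lowest located minimum at ωB97M-V/def2-TZVP//B3LYP-D3(BJ)/def2-SVP in the gas phase.

Now go back to electronic energy, keep the geometries and change the method instead. On the geometries optimised at B3LYP-D3(BJ)/def2-SVP, the saddle point's and those of the minima on both sides, the barrier in electronic energy above the reactant at its lowest located minimum in the gas phase comes to 23.8 kcal/mol at B3LYP-D3(BJ)/def2-SVP, 23.2 kcal/mol at B3LYP-D3(BJ)/6-31G(d), 29.9 kcal/mol at M06-2X/6-31G(d) and 31.9 kcal/mol at ωB97M-V/def2-TZVP. Each method can also be compared with the one that supplied the geometries. Set against B3LYP-D3(BJ)/def2-SVP, B3LYP-D3(BJ)/6-31G(d)//B3LYP-D3(BJ)/def2-SVP moves the barrier, counted from the reactant at its lowest located minimum, by 0.6 kcal/mol, which counts as about the same, both in electronic energy in the gas phase. Set against B3LYP-D3(BJ)/def2-SVP, M06-2X/6-31G(d)//B3LYP-D3(BJ)/def2-SVP raises the barrier, counted from the reactant at its lowest located minimum, by 6.1 kcal/mol, both in electronic energy in the gas phase.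

That leaves the place where the step leads. The path ends with a 25.8 kcal/mol reaction energy in electronic energy between the minima at the two ends of the path at ωB97M-V/def2-TZVP//B3LYP-D3(BJ)/def2-SVP in the gas phase. The geometry method gives a 19.9 kcal/mol reaction energy in electronic energy between the minima at the two ends of the path at B3LYP-D3(BJ)/def2-SVP in the gas phase. The two sides show a 19.2 kcal/mol reaction energy in electronic energy between the separate, relaxed molecules of the two sides at ωB97M-V/def2-TZVP//B3LYP-D3(BJ)/def2-SVP in the gas phase. The blind forecast of 11.0 kcal/mol for the reaction energy in electronic energy between the separate, relaxed molecules of the two sides at ωB97M-V/def2-TZVP//B3LYP-D3(BJ)/def2-SVP in the gas phase lies 8.2 kcal/mol under the calculated value.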